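Which bonds change in `COc1cccc([S@@:7](=[O:3])[S:6][CH:5](C)C)c1>>COc1cccc([S:7][OH:3])c1.C[C:5](C)=[S:6]`, and what is each molecule on the two sides?

H5-O3 has to be made, while H5-C5 and S6-S7 have to be broken. As drawn, from left to right, this step is a syn elimination of a thiosulfinate over five centres, giving a thiocarbonyl compound and a sulfenic acid.

The reactant `COc1cccc([S@@:7](=[O:3])[S:6][CH:5](C)C)c1` is the thiosulfinate: S7 carries the double bond to O3 and the single bond to S6, and it is the stereocentre of the molecule as drawn. Its aryl ring bears a methoxy group meta to S7. C5 is the central carbon of an isopropyl group on S6, and H5 is the one hydrogen on C5. S6-S7 is the sole link between the aryl half and the isopropyl half, so the skeleton parts into two molecules when it is gone. One product, `COc1cccc([S:7][OH:3])c1`, is the sulfenic acid, in which S7-O3 drops to a single bond and O3 carries the former H5. S7 has no stereo mark in this product. The other product, `C[C:5](C)=[S:6]`, is the thiocarbonyl compound, in which C5-S6 rises to a double bond. In the reactant O3 lies three bonds from C5, through S7 and S6, and with H5 these atoms form a ring of five atoms at the transition state.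

In this class one molecule becomes two; a single level serves throughout, B3LYP-D3(BJ)/def2-SVP in the gas phase, for geometries and harmonic frequencies too; both reaction energies are taken between the separate, relaxed molecules of the two sides, the reactant side's energy being taken off the product side's. The electronic reaction energy of this step, 12.2 kcal/mol, becomes 9.5 kcal/mol with zero-point energy: the correction amounts to -2.7 kcal/mol. Every vibration keeps some energy even at absolute zero, its zero-point energy, and the correction is the change of that energy; where one molecule splits, some of its vibrations turn into translation and rotation of the two parts, which takes from the product side's zero-point energy. Taking every class together, over 8,900 computed steps in which one molecule becomes two, none larger than 27 non-hydrogen atoms, the corrections centre on a median of -3.7 kcal/mol, with four in five between -5.0 kcal/mol and -2.4 kcal/mol; a step of an unknown class can go by the rule by the count of molecules: take 3.7 kcal/mol off its electronic reaction energy, with a margin of 1.3 kcal/mol. Narrowed to this class (96 counted steps) the median correction is -2.4 kcal/mol and four in five fall between -2.8 kcal/mol and -1.8 kcal/mol; this step lies inside that range. With the class known, take 2.4 kcal/mol off a further step's electronic reaction energy to get the one with zero-point energy, with a margin of 0.6 kcal/mol, that range's farthest reach from its median, which covers at least four in five of the counted steps; the margins told here describe the correction's spread, not the reaction energy's accuracy. On this step the rule by the count of molecules gives 8.5 kcal/mol against 9.5 kcal/mol computed: 1.0 kcal/mol apart, inside the count's margin of 1.3 kcal/mol. The class's rule on this step: 12.2 kcal/mol less 2.4 kcal/mol gives 9.8 kcal/mol, which lies 0.3 kcal/mol from the computed 9.5 kcal/mol, inside the class's margin of 0.6 kcal/mol; here the class's rule comes nearer.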